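Notes to self on the azide step. At the reactant end of the path, before any bond has started to change, there is a single molecule, `C/[C:7]([N:4]=[N+:2]=[N-:9])=[N:5]\c1ccc(-c2ccc(F)cc2)cc1`, and the other end of the path is `C[c:7]1[n:4][n:2][n:9][n:5]1-c1ccc(-c2ccc(F)cc2)cc1`. The step drawn here, read from left to right, is an azide-tetrazole ring closure.

Start with the left-hand structure. C7 is the hub: it holds a methyl group, the azide group through N4, and a double bond to N5. The azide group runs N4, N2, N9 in that order, with double bonds drawn along it. N2 carries the formal plus charge, and N9, the terminal nitrogen, carries the formal minus charge. N5 is the other atom of the double bond from C7, and it carries the aryl group. That group is a benzene ring joined to N5, with a second benzene ring at its para position, and the second ring has a fluorine para to the link between the two rings. Nothing sits on N4, N2 or N9 beyond their neighbours in the azide group, except for C7 on N4, and none of the five reacting atoms carries a hydrogen.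

Now the right-hand structure. The product has a five-membered ring made of one carbon and four nitrogens. Walking round it: C7, N4, N2, N9, N5, and back to C7. The methyl group is still on C7 and the aryl group is still on N5, so those two groups now stand on neighbouring ring atoms. The formal charges are gone from the drawing. Left and right have the same atoms, so nothing enters or leaves.

What changes between the two? One bond forms: N5-N9, joining the terminal azide nitrogen to the nitrogen that holds the aryl group. That new bond closes the ring. N5 goes from two connections to three, and N9 from one to two. No bond breaks, and every connection of the left-hand structure is still there on the right. The other changes lie in bond order. On the left, C7-N4 is drawn as a single bond, while N5-C7 and N2-N9 are drawn as double bonds. On the right, all three are bonds of the tetrazole ring.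

How far a bond has come means the share that it has made of its change in Wiberg bond order between the path's two ends; energies are electronic, at B3LYP-D3(BJ)/def2-SVP, in the gas phase, counted from the minimum at the reactant end of the path. The step has a barrier of 14.1 kcal/mol and a reaction energy of -11.7 kcal/mol. At the saddle point N5-N9 measures 2.16 Å (bond order 0.33). There the forming bond has come 25% of its way; in its class, 382 steps computed alike, the median is 36% and eight of ten lie between 23% and 39%: this step lies inside that span. Cut in two at their median reaction energy, +0.9 kcal/mol, these steps part so: the half with the lower reaction energies has its saddle points at a median of 25%, the other half at 38%: in this class the bonds have come less far at the saddle points of the steps with the lower reaction energies; this step is of the half with the lower reaction energies. Its class beside two others computed alike, in the order of their median reaction energies; each gives that median and the median of how far the bonds have come at the saddle points: an intramolecular Diels-Alder reaction, 166 steps: -36.3 kcal/mol, 35%; a rearrangement of an isocyanide to a nitrile, 195 steps: -19.3 kcal/mol, 61%; this step's class, 382 steps: +0.9 kcal/mol, 36%. A next step of this step's class has 13 points to allow for around the class's median: eight of ten or more of its steps keep within that; less far the lower that next step's reaction energy. At the more reliable ωB97M-V/def2-TZVP the median reaction energy for this step's class would be about -5 kcal/mol in place of +0.9 kcal/mol, so over half of the steps counted for it are downhill, not uphill.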